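`C[C:3]#[N+:4][CH2-:7].CO/[CH:1]=[CH:2]/[N+](=O)[O-]`

A methyl group on C3, a methoxy group on C1 and a nitro group on C2 stand at the reacting carbons of `C[C:3]#[N+:4][CH2-:7].CO/[CH:1]=[CH:2]/[N+](=O)[O-]>>CO[C@H:1]1[CH2:7][N:4]=[C:3](C)[C@@H:2]1[N+](=O)[O-]`. The step drawn here, read from left to right, is a 1,3-dipolar cycloaddition of a nitrile ylide to an alkene. In the nitrile ylide `C[C:3]#[N+:4][CH2-:7]`, C3 is triple-bonded to N4, which carries a formal positive charge, and N4 is singly bonded to C7, a methylene end with a formal negative charge. The alkene `CO/[CH:1]=[CH:2]/[N+](=O)[O-]` has a double bond between C1 and C2, with the methoxy and nitro groups drawn trans across it, and each of these two carbons also bears one hydrogen. The product `CO[C@H:1]1[CH2:7][N:4]=[C:3](C)[C@@H:2]1[N+](=O)[O-]` is a five-membered ring of four carbons and one nitrogen. Two bonds form: C3-C2 joins the methyl-bearing carbon of the ylide to the nitro-bearing carbon of the alkene, and C7-C1 joins the methylene end to the methoxy-bearing carbon. No bond is gone entirely, and C2-C1 drops to a single bond. The carbon-nitrogen triple bond of the ylide appears as a double bond in the ring, and the formal charges on N4 and C7 are absent from the product. C1 and C2 are stereocentres in the product, each with its configuration drawn. Electronic energies in the gas phase are used throughout; a reaction energy is the difference between the separate, relaxed molecules of the two sides; the geometries come from B3LYP-D3(BJ)/def2-SVP and stay the same at both levels. From M06-2X/def2-TZVP to ωB97M-V/def2-TZVP this step's reaction energy goes from -69.6 kcal/mol to -74.0 kcal/mol: the reaction energy shifts by -4.4 kcal/mol. Within the class, over 262 counted steps, shifts run from -4.3 kcal/mol to -3.4 kcal/mol in eight cases of ten, with a median of -3.8 kcal/mol; this step, one of those counted, lies under that span. Given a further step of the class, take 3.8 kcal/mol off its reaction energy at M06-2X/def2-TZVP to estimate the one at ωB97M-V/def2-TZVP, allowing 0.5 kcal/mol (how far that span reaches from its median); that margin is on the change of level alone. Worked on this step, -69.6 kcal/mol less 3.8 kcal/mol makes -73.4 kcal/mol, against -74.0 kcal/mol at ωB97M-V/def2-TZVP; the two values lie 0.6 kcal/mol apart, outside the margin.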